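`[CH2:3]=[NH:6].[H]/N=C(N)\[CH:9]=[N:2]\[H]`

Two bonds have to be made here, N2-H3 and C9-N6, and one has to be given up: C3-H3 breaks. The partners are the small imine `[CH2:3]=[NH:6]` and the amidine-bearing imine `[H]/N=C(N)\[CH:9]=[N:2]\[H]`. Reading the drawn structures, the nitrogen N6 of the small imine attaches to the imine carbon C9 of its partner, while the hydrogen H3 leaves C3 and ends up on N2. In the same step C9-N2 drops to a single bond. The product `[H]/N=C(/N)[CH:9](/[NH+:6]=[C-:3]/[H])[NH2:2]` carries a formal positive charge on N6 and a formal negative charge on C3, the carbon that gave away its hydrogen. All of this is drawn as one step from two separate molecules to one.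

For somebody who wants to use such a result, the question is plain: how high is the climb to the saddle point, and how does the answer depend on the level that is asked? The saddle point and the minima on both sides were optimised once, and every other level was then evaluated on those structures. A word on conventions comes before any energy: what follows is electronic energy at B3LYP-D3(BJ)/def2-SVP in the gas phase wherever nothing else is named, with each barrier counted from the separated molecules.

At the level of the geometries themselves, the step has a barrier in electronic energy above the separated molecules at B3LYP-D3(BJ)/def2-SVP in the gas phase that comes to 26.4 kcal/mol. What does the dispersion correction contribute to that figure? With the correction left out, the calculation returns a barrier in electronic energy above the separated molecules at B3LYP/def2-SVP//B3LYP-D3(BJ)/def2-SVP in the gas phase that comes to 30.8 kcal/mol. Said directly, at B3LYP-D3(BJ)/def2-SVP, in electronic energy, the D3(BJ) dispersion term lowers the barrier, counted from the separated molecules, by 4.4 kcal/mol.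

Next come the two levels with the triple-zeta basis set. One of them yields a barrier in electronic energy above the separated molecules at M06-2X/def2-TZVP//B3LYP-D3(BJ)/def2-SVP in the gas phase that comes to 29.7 kcal/mol. As for the shift, going from B3LYP-D3(BJ)/def2-SVP to M06-2X/def2-TZVP//B3LYP-D3(BJ)/def2-SVP, in electronic energy in the gas phase, raises the barrier, counted from the separated molecules, by 3.3 kcal/mol. The other level finds a barrier in electronic energy above the separated molecules at ωB97M-V/def2-TZVP//B3LYP-D3(BJ)/def2-SVP in the gas phase that comes to 30.2 kcal/mol. Here going from B3LYP-D3(BJ)/def2-SVP to ωB97M-V/def2-TZVP//B3LYP-D3(BJ)/def2-SVP, in electronic energy in the gas phase, raises the barrier, counted from the separated molecules, by 3.8 kcal/mol.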